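Two bonds have to change on our board, in `CC(C)/[N:5]=[CH:7]/[N:8](C)[C:9](C)=O>>CC(C)[N:5]([C:9](C)=O)/[CH:7]=[N:8]/C`: C9-N5 forms and C9-N8 breaks.

As drawn, from left to right, this step is a 1,3-shift of an acyl group between the two nitrogens of an amidine.

Let us read the structures slowly. The acetyl carbon C9 starts on N8, which also carries a methyl group, and N5 carries an isopropyl group. C7 stands between the two nitrogens and bears one hydrogen. As drawn, C7-N5 drops to a single bond and N8-C7 rises to a double bond in the same step.

Our questions about the saddle point are plain. How high is it? In which kind of energy do we quote it, and from where do we count?

We need a convention before we can answer: what follows is electronic energy at ωB97M-V/def2-TZVP on geometries from B3LYP-D3(BJ)/def2-SVP in the gas phase wherever nothing else is named, with each barrier counted from the reactant at its lowest located minimum. For the saddle point between our two structures, the calculation gives a barrier of 41.6 kcal/mol in electronic energy above the reactant at its lowest located minimum at ωB97M-V/def2-TZVP//B3LYP-D3(BJ)/def2-SVP in the gas phase.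

Now we walk through the kinds of energy, one at a time, starting from this bare electronic energy. Zero-point energy comes in next, and we write down a barrier of 39.7 kcal/mol in electronic energy with zero-point energy above the reactant at its lowest located minimum at ωB97M-V/def2-TZVP//B3LYP-D3(BJ)/def2-SVP in the gas phase. For the correction by itself, going from electronic energy to electronic energy with zero-point energy at B3LYP-D3(BJ)/def2-SVP in the gas phase lowers the barrier, counted from the reactant at its lowest located minimum, by 1.9 kcal/mol.

Enthalpy is our next stop, with a barrier of 39.6 kcal/mol in enthalpy above the reactant at its lowest located minimum at ωB97M-V/def2-TZVP//B3LYP-D3(BJ)/def2-SVP in the gas phase. In the same way, going from electronic energy to enthalpy at B3LYP-D3(BJ)/def2-SVP in the gas phase lowers the barrier, counted from the reactant at its lowest located minimum, by 2.0 kcal/mol.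

Free energy is the next entry on our list, at a barrier of 40.0 kcal/mol in free energy (harmonic, 1 atm) above the reactant at its lowest located minimum at ωB97M-V/def2-TZVP//B3LYP-D3(BJ)/def2-SVP in the gas phase. Taken alone, going from electronic energy to free energy (harmonic, 1 atm) at B3LYP-D3(BJ)/def2-SVP in the gas phase lowers the barrier, counted from the reactant at its lowest located minimum, by 1.6 kcal/mol.

The low modes are next. The treatment after Grimme gives each vibration an entropy between that of a harmonic oscillator and that of a free rotor, the softer the vibration the closer to the rotor, and it leaves zero-point energy and enthalpy harmonic. With that treatment the board carries a barrier of 40.0 kcal/mol in free energy (low modes after Grimme, 1 atm) above the reactant at its lowest located minimum at ωB97M-V/def2-TZVP//B3LYP-D3(BJ)/def2-SVP in the gas phase.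

The standard state remains. For the harmonic treatment we write a barrier of 40.0 kcal/mol in free energy (harmonic, 1 M) above the reactant at its lowest located minimum at ωB97M-V/def2-TZVP//B3LYP-D3(BJ)/def2-SVP in the gas phase. For the treatment after Grimme we write a barrier of 40.0 kcal/mol in free energy (low modes after Grimme, 1 M) above the reactant at its lowest located minimum at ωB97M-V/def2-TZVP//B3LYP-D3(BJ)/def2-SVP in the gas phase.

From where do we count? The barriers so far share their starting point. The path has a starting point of its own, and from there the calculation gives a barrier of 38.9 kcal/mol in electronic energy above the minimum at the reactant end of the path at ωB97M-V/def2-TZVP//B3LYP-D3(BJ)/def2-SVP in the gas phase.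

Where does the step lead? Two entries close our board. The step carries a reaction energy of 2.5 kcal/mol in electronic energy between the minima at the two ends of the path at B3LYP-D3(BJ)/def2-SVP in the gas phase. The same step shows a reaction energy of 3.2 kcal/mol in electronic energy between the minima at the two ends of the path at ωB97M-V/def2-TZVP//B3LYP-D3(BJ)/def2-SVP in the gas phase.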